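In `Br[C:3]([CH:1]=[CH2:2])=[CH2:9].CCC(=O)/[CH:4]=[CH:7]\C>>CCC(=O)[C@@H:4]1[CH2:9][C:3](Br)=[CH:1][CH2:2][C@@H:7]1C`, the bromine sits on C3, an inner carbon of the four-carbon chain, and C3 is bonded to the methylene end C9. The other methylene end, C2, is bonded to C1, which carries only hydrogen besides its carbon neighbours. In the second molecule, C4 bears the propanoyl group and C7 bears a methyl group. Comparing the two sides of the drawing, C2-C7 forms and C9-C4 forms, so a ring of six carbons closes in the product, with bromine still on C3. C1-C3 rises to a double bond, while C2-C1, C3-C9 and C7-C4 each drop to a single bond.

As drawn, from left to right, this step is a Diels-Alder reaction.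

The saddle point and the minima on both sides were optimised at B3LYP-D3(BJ)/def2-SVP, and every other level discussed here is a single point on those structures. At the saddle point the reacting atoms form a ring of six atoms, and the shape is endo, with the propanoyl carbonyl s-cis to the reacting C7-C4 double bond. What barrier belongs to this saddle point at the level of its geometry? What do the other levels give on the same structures, and how far does each lie from that value? Which reaction energy stands beside each barrier?

Unless the sentence names something else, read every energy as electronic energy at B3LYP-D3(BJ)/def2-SVP in the gas phase and every barrier as measured from the separated molecules. The calculation assigns the step a 13.2 kcal/mol barrier above the separated molecules, in electronic energy at B3LYP-D3(BJ)/def2-SVP in the gas phase. A first single point on these structures yields a 24.8 kcal/mol barrier above the separated molecules, in electronic energy at B3LYP/6-31G(d)//B3LYP-D3(BJ)/def2-SVP in the gas phase. A second single point returns a 16.8 kcal/mol barrier above the separated molecules, in electronic energy at B3LYP-D3(BJ)/def2-TZVP//B3LYP-D3(BJ)/def2-SVP in the gas phase. The third comes to a 20.4 kcal/mol barrier above the separated molecules, in electronic energy at ωB97X-D/def2-TZVP//B3LYP-D3(BJ)/def2-SVP in the gas phase.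

Now the two ends of the step, taken at the same levels in the same sequence. The optimised minima have a -45.0 kcal/mol reaction energy between the separate, relaxed molecules of the two sides, in electronic energy at B3LYP-D3(BJ)/def2-SVP in the gas phase. The first single point yields a -36.3 kcal/mol reaction energy between the separate, relaxed molecules of the two sides, in electronic energy at B3LYP/6-31G(d)//B3LYP-D3(BJ)/def2-SVP in the gas phase. The second returns a -38.1 kcal/mol reaction energy between the separate, relaxed molecules of the two sides, in electronic energy at B3LYP-D3(BJ)/def2-TZVP//B3LYP-D3(BJ)/def2-SVP in the gas phase. The third comes to a -47.2 kcal/mol reaction energy between the separate, relaxed molecules of the two sides, in electronic energy at ωB97X-D/def2-TZVP//B3LYP-D3(BJ)/def2-SVP in the gas phase.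

How far does each single-point barrier lie from the barrier at the level of the geometry? For the first of them, from B3LYP-D3(BJ)/def2-SVP to B3LYP/6-31G(d)//B3LYP-D3(BJ)/def2-SVP the barrier, counted from the separated molecules, rises by 11.6 kcal/mol; both barriers are in electronic energy in the gas phase. For the second, from B3LYP-D3(BJ)/def2-SVP to B3LYP-D3(BJ)/def2-TZVP//B3LYP-D3(BJ)/def2-SVP the barrier, counted from the separated molecules, rises by 3.6 kcal/mol; both barriers are in electronic energy in the gas phase. For the third, from B3LYP-D3(BJ)/def2-SVP to ωB97X-D/def2-TZVP//B3LYP-D3(BJ)/def2-SVP the barrier, counted from the separated molecules, rises by 7.2 kcal/mol; both barriers are in electronic energy in the gas phase.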